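Looking at `N#CC[C:3](CC#N)=[S+:9][O-:8].c1coc([C:6]#[CH:5])n1>>N#CC[C:3]1(CC#N)[S:9][O:8][C:6](c2ncco2)=[CH:5]1`, the forecaster reasoned that C3 would be the attacking end of the dipole and O8 its other end. The step drawn here, read from left to right, is a 1,3-dipolar cycloaddition of a sulfine (a thiocarbonyl oxide) to an alkyne. Partner A is `N#CC[C:3](CC#N)=[S+:9][O-:8]`, which bears C3, O8 and S9, and partner B is `[CH:5]#[C:6]c1ncco1`, which bears C5 and C6.

In the drawing, C3 carries two cyanomethyl groups and a double bond to S9, and S9 carries O8, which has the formal negative charge. C5 is the alkyne end with the hydrogen, and C6 is the end that holds the oxazole ring. In the product, C3, S9, O8, C6 and C5 make up a five-membered ring. Two bonds form, C3-C5 and O8-C6. C3-S9 drops to a single bond, and the triple bond C5-C6 ends up as the double bond of the ring.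

The forecaster reasoned that C3 would most easily reach C5, the end with only a hydrogen on it. Attack there should leave positive character on C6, where the oxazole ring could spread it out. O8 would then close on C6. From this the forecaster expected the carbon-carbon bond to be well on its way at the transition state and the oxygen-carbon bond to trail it, and it guessed a length for each. The forecaster concluded that one bond well along and one still long would make a central transition state. The forecaster thought an alkyne would be a reluctant partner for a dipole, and it reasoned that the two cyanomethyl groups on C3 would add cost. It reasoned that the pull of the cyano groups on the dipole and the oxazole ring on the alkyne would offset part of that cost, and it concluded with an estimate of the barrier above the complex of the two partners.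

Start with the frontier orbitals of the two molecules on the bench drawing. The calculation places the HOMO of partner A at -7.8 eV at B3LYP-D3(BJ)/def2-SVP and the LUMO of partner A at -3.1 eV at B3LYP-D3(BJ)/def2-SVP. Partner B comes with the HOMO of partner B at -6.8 eV at B3LYP-D3(BJ)/def2-SVP and the LUMO of partner B at -1.3 eV at B3LYP-D3(BJ)/def2-SVP. The gap from the HOMO of partner A to the LUMO of partner B at B3LYP-D3(BJ)/def2-SVP, 6.4 eV, is larger than the gap from the HOMO of partner B to the LUMO of partner A at B3LYP-D3(BJ)/def2-SVP, 3.7 eV.

Turning to the path itself, the path has a single stage. At the saddle point the optimised structure has C3-C5 at 2.07 Å at the transition state. The forecast of 2.15 Å for C3-C5 is 0.08 Å longer than the calculated value and counts as a hit. On the oxygen side of the ring the same structure has O8-C6 at 2.55 Å. The forecast of 2.45 Å for O8-C6 is 0.10 Å shorter than the calculated value and counts as a hit. For scale, the finished ring has C3-C5 at 1.51 Å at the product end of the path and O8-C6 at 1.35 Å.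

Lengths alone tell a chemist only part of the story, so bond orders come next. Charges are IAO charges and bond orders are Wiberg bond orders in the IAO basis, at B3LYP-D3(BJ)/def2-SVP. The saddle point shows a C3-C5 bond order of 0.42 at the transition state and an O8-C6 bond order of 0.17. Around the rest of the ring stand a C3-S9 bond order of 1.25, a C5-C6 bond order of 2.42 and an S9-O8 bond order of 1.21. Partner B has given up 0.06 e of charge at the transition state, and partner A has taken up 0.06 e of charge at the transition state. C3-C5 has made 41% of its change in bond order at the transition state, and O8-C6 has made 16% of its change in bond order. Along the path O8-C6 lags behind C3-C5. On average the two forming bonds stand at 29% of their change in bond order at the transition state. The blind forecast that the transition state would be central does not hold: this is an early transition state.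

That leaves the energy, the thing a chemist planning this ring wants to see. The level is ωB97M-V/def2-TZVP//B3LYP-D3(BJ)/def2-SVP in the gas phase and the energies are given in electronic energy, unless something else is named; a barrier is counted from the complex of the two partners. Closing the ring shows a reaction energy in electronic energy between the minima at the two ends of the path at ωB97M-V/def2-TZVP//B3LYP-D3(BJ)/def2-SVP in the gas phase that comes to -48.2 kcal/mol. The climb to the saddle point comes out as a 28.9 kcal/mol barrier in electronic energy above the complex of the two partners at ωB97M-V/def2-TZVP//B3LYP-D3(BJ)/def2-SVP in the gas phase. The blind forecast of 18.0 kcal/mol for the barrier in electronic energy above the complex of the two partners at ωB97M-V/def2-TZVP//B3LYP-D3(BJ)/def2-SVP in the gas phase lies 10.9 kcal/mol under the calculated value.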